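`CC/[CH:5]=[N+:9](/C)[CH2-:2].C/[CH:4]=[CH:8]\OC(F)(F)F`

I start with what stays the same. The molecule `[CH2-:2]/[N+:9](C)=[CH:5]\CC` is common to both reactions. Its two reacting carbons are C2 and C5, with N9 between them. The other reactant is an alkene in both cases, with a methyl group on C4. Here are the two reactions as drawn: `CC/[CH:5]=[N+:9](/C)[CH2-:2].C/[CH:4]=[CH:8]\OC(F)(F)F>>CC[C@H:5]1[N:9](C)[CH2:2][C@@H:4](C)[C@H:8]1OC(F)(F)F` and `CC/[CH:5]=[N+:9](/C)[CH2-:2].C/[CH:4]=[CH:8]\CC#N>>CC[C@@H:5]1[N:9](C)[CH2:2][C@H:4](C)[C@@H:8]1CC#N`. The new bonds are C5-C8 and C2-C4. A ring of five atoms closes. C4-C8 drops to a single bond. C5-N9 drops to a single bond too.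

Now the one change. It is the group on C8: trifluoromethoxy in one member, cyanomethyl in the other. C8 gains a bond in this step. The change therefore sits directly on a reacting atom.

That leaves me three questions. What happens to the barrier? How far has each new bond come at the transition state? What charge sits on C8?

I take the barrier now. The level is ωB97M-V/def2-TZVP//B3LYP-D3(BJ)/def2-SVP in the gas phase, the energies are given in electronic energy and a barrier is counted from the separated molecules, unless something else is named. In the calculation, from the trifluoromethoxy member to the cyanomethyl member the barrier in electronic energy above the separated molecules at ωB97M-V/def2-TZVP//B3LYP-D3(BJ)/def2-SVP in the gas phase goes down by 2.6 kcal/mol, from 2.4 kcal/mol to -0.2 kcal/mol.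

Next I look at the transition states. Both are exo, and in both the reacting atoms form a ring of five atoms. Bond orders are Wiberg bond orders in the IAO basis and charges are IAO charges, at B3LYP-D3(BJ)/def2-SVP. C5-C8 is the bond on the changed atom, so I ask about it and its companion C2-C4 as a pair. C2-C4 and C5-C8 are about equally far along at the transition state of the trifluoromethoxy member. Turning to the other member, at the transition state of the cyanomethyl member, C2-C4 and C5-C8 are about equally far along. And where do these saddle points lie along the path? Computed, the transition state is early in both members.

Back to C8, the atom that carries the new group. Here the calculation finds that the charge on C8 at the transition state of the trifluoromethoxy member, -0.04 e, is more positive than that at the transition state of the cyanomethyl member, -0.19 e. I check the remaining atoms and the bond progress. The two members are about the same in the mean share of their change in bond order that the two forming bonds have made, the charge on C5, the charge on C2, the charge on C4 and the synchronicity, all at the transition state.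

Where does each step end? The products are `CC[C@@H]1[C@H](OC(F)(F)F)[C@H](C)CN1C` and `CC[C@H]1[C@@H](CC#N)[C@@H](C)CN1C`. In the computed energies, the reaction energy in electronic energy between the separate, relaxed molecules of the two sides at ωB97M-V/def2-TZVP//B3LYP-D3(BJ)/def2-SVP in the gas phase for the trifluoromethoxy member, -71.4 kcal/mol, and that for the cyanomethyl member, -70.8 kcal/mol, are about the same.

One last look at the two barriers. The barrier in electronic energy above the separated molecules at B3LYP-D3(BJ)/def2-SVP in the gas phase for the trifluoromethoxy member, -1.4 kcal/mol, is higher than that for the cyanomethyl member, -3.8 kcal/mol.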